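Here is everything the forecaster had in front of it, class: `c12c[c:7](c(cc1[n+](c(N)c(C#N)[n+]2[O-])[O-])OC)[Cl:6].C[S-:2]>>N#Cc1c([n+](c2cc(OC)[c:7](cc2[n+]1[O-])[S:2]C)[O-])N.[Cl-:6]`. The forecaster pictured a single event, with one addition-like transition state and no long-lived adduct. In kind, the step is an attack by an anion at a halogen-bearing aromatic carbon.

You can read the rest off the drawing yourselves. The substrate has two ring nitrogens, each bearing an oxide, with a cyano group and an amino group on the two carbons between them. A methoxy group stands on the ring carbon next to C7, and C7 carries Cl6. The methanethiolate brings S2. C7-S2 forms and C7-Cl6 breaks.

How did the forecaster get from there to a barrier? It mistook the soft thiolate for a fairly weak nucleophile for carbon, when it is in fact a strong one, and so judged that any adduct should be shallow at best. It reasoned that the two nitrogen oxide units and the cyano group would draw charge out of the benzo ring. It expected negative charge arriving at C7 to spread into the acceptor ring. The amino group should offset this only in part, and the methoxy group should be a mild handicap. The forecaster argued that a real barrier would remain in the gas phase, since the charge localised on sulfur would have to spread into the ring.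

And the bonds at the top? The forecaster pictured the sulfur nearly bonded, with a carbon-sulfur distance somewhat longer than a normal bond. It expected C7-Cl6 to be stretched moderately, since a single event should require some loss of chloride at the top.

Now put the forecast down and open the calculation. Both energies and geometries were taken from OrbMol v2 (a neural network potential). The scale is gas-phase electronic energy, from the complex of the two partners.

How high is the climb? The calculation arrives at a barrier of 8.0 kcal/mol. The blind guess of 11.0 kcal/mol for the barrier proved 3.0 kcal/mol too high. What about the whole step? It carries a reaction energy that comes to -30.7 kcal/mol from start to end of the path, with the products together as one complex. The start is one located arrangement of the partners, in one conformer, which need not be the lowest.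

Next, you look at the two bonds. GFN2-xTB yielded charges and Wiberg bond orders. Take the bond that forms: the saddle point has C7-S2 at 2.38 Å at the saddle point, and you also read C7-S2 with a bond order of 0.36. The guess of 2.15 Å for C7-S2 came out 0.23 Å too short. The product has C7-S2 measuring 1.76 Å at the path's end.

And the bond that breaks? The reactant side has C7-Cl6 of length 1.72 Å at the reactant end of the path. The saddle point has C7-Cl6 of length 1.77 Å at the transition state, and you also read C7-Cl6 with a bond order of 0.94. The forecast of 2.00 Å for C7-Cl6 lay 0.23 Å too long. The potential aims to copy ωB97M-V/def2-TZVPD. A correction fitted to DFT on steps of this kind lowered the energy of the saddle point by three tenths of a kcal/mol.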